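Methyl groups, a carbonyl group and an oxazole ring sit on or next to the reacting atoms of the step drawn as `C[C:3](=[O:6])[C:8](c1ncco1)=[C:9](C)[CH3:7]>>C/[C:3]([OH:6])=[C:8](\c1ncco1)[C:9](C)=[CH2:7]`.

The step drawn here, read from left to right, is a [1,5] sigmatropic shift of hydrogen from a methyl group, cis to the carbonyl group, to the oxygen of an enone or enal, giving a dienol.

What stands at each reacting atom in the reactant? C3 is the carbonyl carbon: it bears a methyl group, the double bond to O6 and the single bond to C8. C8 bears the oxazole ring and the double bond to C9. C9 bears two methyl groups, and one of these is C7, the carbon that carries H7.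

What is the ring on C8? The oxazole ring is a five-membered ring with one oxygen and one nitrogen. Its carbon between these two atoms is the one bonded to C8.

Which bonds change? The H7-C7 bond breaks and the H7-O6 bond forms. C7-C9 rises to a double bond, C9-C8 drops to a single bond, C8-C3 rises to a double bond, and C3-O6 drops to a single bond.

What is new in the product? O6 now bears the former H7 as a hydroxyl group on C3, and C7 is a methylene end on C9.

On geometries from B3LYP-D3(BJ)/def2-SVP throughout: electronic energies in the gas phase, with barriers from the reactant at its lowest located minimum.

+4.5 kcal/mol: by so much this step's barrier moves from B3LYP-D3(BJ)/def2-SVP, 24.0 kcal/mol, to ωB97M-V/def2-TZVP, 28.5 kcal/mol.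

In its class 225 steps are computed alike, median move +2.9 kcal/mol; eight of ten moves range from +2.1 kcal/mol to +3.7 kcal/mol: this step lies over the upper end of that span.

For a next step of this class computed alike, add the class's median to its barrier at B3LYP-D3(BJ)/def2-SVP and allow 0.8 kcal/mol either way for the barrier at ωB97M-V/def2-TZVP: the sum lay that near in eight of ten or more of the steps counted.

With no median added, this step's two barriers, 24.0 kcal/mol and 28.5 kcal/mol, are 4.5 kcal/mol apart; the sum with the median, 26.9 kcal/mol, is 1.6 kcal/mol off, outside the allowance.

This step is one of the 225 steps counted.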